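The bonds to deal with in `O=C(c1cccc[c:6]1[N+:9]#[C-:5])C(F)(F)F>>O=C(c1cccc[c:6]1[C:5]#[N:9])C(F)(F)F` are two: C6-C5 forms and C6-N9 breaks. The step drawn here, read from left to right, is a rearrangement of an isocyanide to a nitrile.

Take the left side as a synthetic chemist takes any drawing, group by group. The starting material `[C-:5]#[N+:9][c:6]1ccccc1C(=O)C(F)(F)F` is a benzene ring with two substituents on neighbouring ring carbons. One substituent is the isocyano group, attached to ring carbon C6 through its nitrogen, N9. As drawn, N9 carries a formal plus charge and the terminal carbon, C5, carries a formal minus charge, with a triple bond between these two atoms. C5 has N9 as its one neighbour. The other substituent is a ketone. Its carbonyl carbon is bonded to the ring carbon next to C6, and it also bears a trifluoromethyl group. So C6 has two ring neighbours: on one side the carbon with the ketone, on the other a carbon with a hydrogen. The ring has four hydrogens in all.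

Now the right side. The product `[N:9]#[C:5][c:6]1ccccc1C(=O)C(F)(F)F` has the same ring and the same ketone on the same ring carbon. C6 now holds C5, and N9 is the terminal atom, which makes this a cyano group. The formal charges of the left side are gone, and a triple bond is drawn between C5 and N9 here as well.

Follow the atoms through the step. C6 is bonded to N9 on the left and to C5 on the right, while the two atoms of the group stay joined to each other and swap which end is attached to the ring. The ketone, the trifluoromethyl group and the ring hydrogens appear identically on both sides. One molecule goes in and one comes out, with the same atoms in each. Both bond changes meet at the single ring carbon C6, right beside the carbon that bears the ketone.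

How far a bond has come means the share that it has made of its change in Wiberg bond order between the path's two ends; energies are electronic, at B3LYP-D3(BJ)/def2-SVP, in the gas phase, counted from the minimum at the reactant end of the path. 42.4 kcal/mol up to the saddle point, -19.6 kcal/mol from end to end of the path. The saddle point has C6-C5 at 1.65 Å (bond order 0.65) and C6-N9 at 1.73 Å (bond order 0.50). On the mean the two forming and breaking bonds have come 57% of their way at the saddle point; the 195 steps of its class computed alike show a median of 61%, eight of ten between 53% and 62%: this step lies inside that span. From class to class: of the 87 classes computed alike, the third whose median reaction energies are the most downhill (-107.9 kcal/mol to -31.5 kcal/mol) has its classes' saddle points at a median of 27%, the middle third 39%, the third at the uphill end (-9.5 kcal/mol to +39.7 kcal/mol) 51%; this step's class, at -19.3 kcal/mol, is of the middle third; for related steps textbooks know this direction, the more downhill the earlier the saddle point, as the Hammond postulate. Within 8 points of the median of this step's class: there lie eight of ten or more of its steps, and so much a next step of the class has to allow for.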